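Notes to self, on one saddle point and its several barriers.

Bonds that change in `C[C:7]1=[CH:9][C@H:3](Oc2ccccc2)[O:6]1>>C[C:7](/[CH:9]=[CH:3]/Oc1ccccc1)=[O:6]`: O6-C3 breaks, O6-C7 rises to a double bond, C9-C3 rises to a double bond, and C7-C9 drops to a single bond. That makes one bond lost outright and three bonds whose order changes.

Left side: a four-membered ring of one oxygen and three carbons, with a double bond inside it. C7 carries a methyl group, C3 carries a phenoxy group and is a stereocentre, and C9 carries one hydrogen. Right side: the four-membered ring is gone and the phenyl ring is untouched. C7 is now a carbonyl carbon holding the methyl group, and C9 and C3 are the two ends of a double bond, with the phenoxy group on C3. No hydrogen changes place anywhere.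

As drawn, from left to right, this step is a four-electron ring opening of a 2H-oxete.

Questions to answer in this note. How high is the saddle point? From which point is that height counted? How far does the number move on the same geometries at other levels? How far does it move in a continuum solvent?

Convention for these notes: barriers are counted from the reactant at its lowest located minimum; unless something else is named they are given in electronic energy, in the gas phase, at ωB97M-V/def2-TZVP//B3LYP-D3(BJ)/def2-SVP. This step has a 16.1 kcal/mol barrier in electronic energy above the reactant at its lowest located minimum at ωB97M-V/def2-TZVP//B3LYP-D3(BJ)/def2-SVP in the gas phase.

Now the starting point of the count. The step begins from one molecule, so the question of separated partners drops out. Counted along the path itself, the step has a 16.1 kcal/mol barrier in electronic energy above the minimum at the reactant end of the path at ωB97M-V/def2-TZVP//B3LYP-D3(BJ)/def2-SVP in the gas phase.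

Next, keep the structures fixed and change only the level of the energy. On the geometries optimised at B3LYP-D3(BJ)/def2-SVP, the saddle point's and those of the minima on both sides, the barrier in electronic energy above the reactant at its lowest located minimum in the gas phase comes to 13.5 kcal/mol at B3LYP-D3(BJ)/def2-SVP, 13.0 kcal/mol at B3LYP/6-31G(d), 16.8 kcal/mol at PBE0-D3(BJ)/def2-SVP, 15.5 kcal/mol at ωB97X-D/6-311+G(d,p) and 16.1 kcal/mol at ωB97M-V/def2-TZVP. Taking the shifts one at a time, set against B3LYP-D3(BJ)/def2-SVP, B3LYP/6-31G(d)//B3LYP-D3(BJ)/def2-SVP moves the barrier, counted from the reactant at its lowest located minimum, by 0.4 kcal/mol, which counts as about the same, both in electronic energy in the gas phase. For the next level, set against B3LYP-D3(BJ)/def2-SVP, PBE0-D3(BJ)/def2-SVP//B3LYP-D3(BJ)/def2-SVP raises the barrier, counted from the reactant at its lowest located minimum, by 3.3 kcal/mol, both in electronic energy in the gas phase. And for the one with the diffuse basis, set against B3LYP-D3(BJ)/def2-SVP, ωB97X-D/6-311+G(d,p)//B3LYP-D3(BJ)/def2-SVP raises the barrier, counted from the reactant at its lowest located minimum, by 2.0 kcal/mol, both in electronic energy in the gas phase.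

The solvent comes last, two models for each of two solvents. Going from the gas phase to a conductor-like polarizable continuum model of acetonitrile at B3LYP-D3(BJ)/def2-SVP, in electronic energy, moves the barrier, counted from the reactant at its lowest located minimum, by 0.9 kcal/mol, which counts as about the same. With the other model of that solvent, going from the gas phase to the SMD (solvation model based on density) continuum model of acetonitrile at B3LYP-D3(BJ)/def2-SVP, in electronic energy, moves the barrier, counted from the reactant at its lowest located minimum, by 0.4 kcal/mol, which counts as about the same. Turning to the second solvent, going from the gas phase to a conductor-like polarizable continuum model of toluene at B3LYP-D3(BJ)/def2-SVP, in electronic energy, moves the barrier, counted from the reactant at its lowest located minimum, by 0.5 kcal/mol, which counts as about the same. Its other model completes the set: going from the gas phase to the SMD (solvation model based on density) continuum model of toluene at B3LYP-D3(BJ)/def2-SVP, in electronic energy, moves the barrier, counted from the reactant at its lowest located minimum, by 0.2 kcal/mol, which counts as about the same.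

Where does the step lead? It ends at the open chain on the right of the drawing. The step has a reaction energy in electronic energy between the minima at the two ends of the path at B3LYP-D3(BJ)/def2-SVP in the gas phase that comes to -27.8 kcal/mol. The step also has a reaction energy in electronic energy between the minima at the two ends of the path at ωB97M-V/def2-TZVP//B3LYP-D3(BJ)/def2-SVP in the gas phase that comes to -23.1 kcal/mol.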